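The bonds to break and to make are read off this drawing, by their atom labels: `FC(F)(F)[C:7]1=[C:3](C(F)(F)F)[C@:6]2(c3ccccc3Cl)O[C@H:5]1[CH:2]=[CH:4]2>>FC(F)(F)[c:7]1[c:3](C(F)(F)F)[c:6](-c2ccccc2Cl)o[cH:5]1.[CH:4]#[CH:2]`. The step drawn here, read from left to right, is a retro-Diels-Alder loss of an alkyne from a 7-oxanorbornadiene to a furan.

Two bonds break: C6-C4 and C5-C2. No new bond joins atoms that were apart in the reactant; what is made here is made from bonds already present, as changes of order. The reactant is bicyclic, with two bridgehead carbons, C6 and C5, and three bridges between them. One bridge is a single oxygen atom, bonded to both. One is the pair C3 and C7, joined by a double bond, with C3 bonded to C6 and C7 bonded to C5. The third is the pair C4 and C2, also joined by a double bond, with C4 bonded to C6 and C2 bonded to C5. C6 bears a phenyl ring with chlorine in the ortho position, and C5 bears one hydrogen. C3 and C7 each bear a trifluoromethyl group. C4 and C2 each bear one hydrogen.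

The two bonds that break are those tying the C4 and C2 bridge to the bridgeheads. That releases C4 and C2 as one molecule, acetylene, in which C2-C4 rises to a triple bond and each carbon keeps its hydrogen. The new ring is the furan, made of the oxygen, C6, C3, C7 and C5. In it C6-C3 rises to a double bond, C7-C5 rises to a double bond, and C3-C7 drops to a single bond. The furan carries the ortho-chlorophenyl group on C6, trifluoromethyl groups on C3 and C7, and a hydrogen on C5.

Both barriers count from the reactant at its lowest located minimum, at B3LYP-D3(BJ)/def2-SVP, with geometries and harmonic frequencies of that level, as an ideal gas at 298.15 K and 1 atm; in this class one molecule passes through the saddle point. From electronic to Gibbs free energy a barrier adds three changes: zero-point energy, thermal enthalpy, and entropy times minus the temperature. 36.3 kcal/mol in electronic energy, 33.4 kcal/mol in free energy: a correction of -2.9 kcal/mol. By itself the entropy term is -0.5 kcal/mol: on one molecule's way to the saddle point, translation and nearly all rotation stay as they were. In the 196 reactions counted for this class the median correction is -3.8 kcal/mol, four in five from -4.4 kcal/mol to -3.0 kcal/mol; here it lies over that range. A margin of 0.8 kcal/mol around the electronic barrier less 3.8 kcal/mol took in at least four in five of these reactions: keep it for a further reaction. Here: 32.5 kcal/mol with the median correction, 33.4 kcal/mol by the calculation: 0.9 kcal/mol apart, outside the margin.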